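Start with the drawing: `C/[N+:7]([CH2-:9])=[CH:1]/c1ccc(F)cc1.CS[C:3]#[CH:2]>>CS[C:3]1=[CH:2][C@@H:1](c2ccc(F)cc2)[N:7](C)[CH2:9]1`. One partner is `[CH2-:9]/[N+:7](C)=[CH:1]\c1ccc(F)cc1`. C1 carries a hydrogen and the fluorophenyl ring and is double-bonded to N7. N7 carries a methyl group and a formal plus charge, and C9 is a bare methylene end with a formal minus charge. The other partner is `[CH:2]#[C:3]SC`, a terminal alkyne: C2 holds a hydrogen, C3 holds the methylthio group. The bromo member puts a bromine atom on C3 and alters nothing else: `C/[N+:7]([CH2-:9])=[CH:1]/c1ccc(F)cc1.Br[C:3]#[CH:2]>>C[N:7]1[CH2:9][C:3](Br)=[CH:2][C@@H:1]1c1ccc(F)cc1`, with `[CH:2]#[C:3]Br` as the alkyne. Two bonds form, C1-C2 and C9-C3, and C1, C2, C3, C9 and N7 end up in a five-membered ring. In the drawn product C1-N7 drops to a single bond, and C2-C3 is a double bond where the alkyne has a triple one. The varied group therefore sits directly on an atom that gains a bond, and C2 is its immediate neighbour.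

What should the swap do to the barrier? The forecaster reasoned that bromine would lower the alkyne's empty orbital and make the alkyne a better partner for the ylide. The forecaster argued that the methylthio group would push electron density onto C2 and stiffen the alkyne against bending. The forecaster expected the bromo member to have the lower barrier, and it guessed a size for the gap.

The level is ωB97M-V/def2-TZVP//B3LYP-D3(BJ)/def2-SVP in the gas phase and the energies are given in electronic energy, unless something else is named; a barrier is counted from the separated molecules. Concerning the ordering of the two barriers, the blind forecast that the bromo member would have the lower barrier does not hold: the barrier in electronic energy above the separated molecules at ωB97M-V/def2-TZVP//B3LYP-D3(BJ)/def2-SVP in the gas phase for the bromo member, 0.5 kcal/mol, is higher than that for the methylthio member, -1.6 kcal/mol. The blind forecast of 2.5 kcal/mol for the gap by which the bromo member would lie below the other, both barriers taken in electronic energy above the separated molecules at ωB97M-V/def2-TZVP//B3LYP-D3(BJ)/def2-SVP in the gas phase, came out 4.6 kcal/mol too large. Side by side, the barrier in electronic energy above the separated molecules at ωB97M-V/def2-TZVP//B3LYP-D3(BJ)/def2-SVP in the gas phase of the methylthio member lies 2.1 kcal/mol below that of the bromo member.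

Now the transition states, where the reacting atoms form a ring of five atoms in each member. By bond order is meant the Wiberg bond order in the IAO basis, by charge the IAO charge, at B3LYP-D3(BJ)/def2-SVP. The group stands on C3. The bond to ask about is C9-C3, and then its partner C1-C2. C9-C3 and C1-C2 are about equally far along at the transition state of the bromo member, and C1-C2 and C9-C3 are about equally far along at the transition state of the methylthio member. As for how evenly the bonds change, the synchronicity at the transition state of the methylthio member, 0.96, is larger than that at the transition state of the bromo member, 0.87. The two members are about the same in the mean share of their change in bond order that the two forming bonds have made, the charge on C1 and the charge on C9, all at the transition state. The transition state is early in both members.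

Next, the two alkyne carbons, beginning with the one that bears the group. On that atom, the charge on C3 at the transition state of the methylthio member, -0.24 e, is more negative than that at the transition state of the bromo member, -0.20 e. At its neighbour, the charge on C2 at the transition state of the methylthio member, -0.28 e, is more negative than that at the transition state of the bromo member, -0.25 e.

Both paths end in the ring, and for the step as a whole the reaction energy in electronic energy between the separate, relaxed molecules of the two sides at ωB97M-V/def2-TZVP//B3LYP-D3(BJ)/def2-SVP in the gas phase for the methylthio member, -88.6 kcal/mol, is higher than that for the bromo member, -93.1 kcal/mol. A last look at the geometry's own level: the barrier in electronic energy above the separated molecules at B3LYP-D3(BJ)/def2-SVP in the gas phase for the bromo member, -1.6 kcal/mol, is higher than that for the methylthio member, -3.5 kcal/mol.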